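`C[CH:9]([N:1](N)[N:4]=[CH2:3])[CH3:2]`

A: Start with the ring of atoms in which the bonds change: N1, C9, C2, H2, C3 and N4. At the saddle point these six reacting atoms form a ring. The reactant is `C=NN(N)C(C)C`, and with labels it reads `C[CH:9]([N:1](N)[N:4]=[CH2:3])[CH3:2]`.

B: Walk me round it.

A: N1 carries an amino group, the isopropyl carbon C9 and the imine nitrogen N4, which is doubly bonded to the methylene carbon C3. C2 is one methyl carbon on C9, and H2 sits on it. H2-C2 breaks and C3-H2 forms, so the hydrogen passes from the methyl group to the methylene end. N1-C9 breaks, and the molecule falls into two parts.

B: And the remaining three bonds of the ring?

A: C9-C2 rises to a double bond, which gives `C=CC`. N1-N4 rises to a double bond, and C3-N4 drops to a single bond, which gives `C/N=N/N`.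

B: Three bonds shift, one hydrogen moves, one skeleton bond goes. How high is the saddle point, and how much does the answer move with the level chosen?

A: The convention comes before any number: barriers are counted from the minimum at the reactant end of the path; unless something else is named they are given in electronic energy, in the gas phase, at B3LYP-D3(BJ)/def2-SVP. The saddle point and the minima on both sides were optimised at that level, and every other level is a single point on those geometries.

B: Then take the levels one functional after another. What do they give for the climb?

A: The calculation says that on the geometries optimised at B3LYP-D3(BJ)/def2-SVP, the saddle point's and those of the minima on both sides, the barrier in electronic energy above the minimum at the reactant end of the path in the gas phase comes to 41.3 kcal/mol at B3LYP/def2-SVP, 44.8 kcal/mol at M06-2X/def2-TZVP, 44.9 kcal/mol at ωB97M-V/def2-TZVP and 41.2 kcal/mol at B3LYP-D3(BJ)/def2-SVP.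

B: Two of those differ only in the dispersion term. What does that term do here?

A: The calculation finds that at B3LYP-D3(BJ)/def2-SVP, in electronic energy, the D3(BJ) dispersion term moves the barrier, counted from the minimum at the reactant end of the path, by 0.0 kcal/mol, which counts as about the same.

B: Now the products. Where do the two fragments lie against the reactant?

A: At the geometry's own level the calculation gives a reaction energy of 4.3 kcal/mol in electronic energy between the minima at the two ends of the path at B3LYP-D3(BJ)/def2-SVP in the gas phase. With the dispersion term left off it gives a reaction energy of 1.6 kcal/mol in electronic energy between the minima at the two ends of the path at B3LYP/def2-SVP//B3LYP-D3(BJ)/def2-SVP in the gas phase. The next functional gives a reaction energy of 2.7 kcal/mol in electronic energy between the minima at the two ends of the path at M06-2X/def2-TZVP//B3LYP-D3(BJ)/def2-SVP in the gas phase. The remaining one gives a reaction energy of 1.5 kcal/mol in electronic energy between the minima at the two ends of the path at ωB97M-V/def2-TZVP//B3LYP-D3(BJ)/def2-SVP in the gas phase.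

B: Back to the barrier, then. What are the shifts against the geometry's own level, in the same order?

A: For the former of the two, the calculation finds that going from B3LYP-D3(BJ)/def2-SVP to M06-2X/def2-TZVP//B3LYP-D3(BJ)/def2-SVP, in electronic energy in the gas phase, raises the barrier, counted from the minimum at the reactant end of the path, by 3.6 kcal/mol.

B: And for the other?

A: There the calculation finds that going from B3LYP-D3(BJ)/def2-SVP to ωB97M-V/def2-TZVP//B3LYP-D3(BJ)/def2-SVP, in electronic energy in the gas phase, raises the barrier, counted from the minimum at the reactant end of the path, by 3.7 kcal/mol.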